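The 2-fluorophenyl member: `Fc1ccccc1[C:7]#[N+:9][O-:4].COC[C:3]#[CH:1]>>COC[c:3]1[c:7](-c2ccccc2F)[n:9][o:4][cH:1]1`

The methyl member: `C[C:7]#[N+:9][O-:4].COC[C:3]#[CH:1]>>COC[c:3]1[c:7](C)[n:9][o:4][cH:1]1`

Each of the two reactions drawn here, read from left to right, is a 1,3-dipolar cycloaddition of a nitrile oxide to an alkyne.

Same in both members: the alkyne, `[CH:1]#[C:3]COC`, a terminal one, with a hydrogen on C1 and a methoxymethyl group on C3. Also the same is the nitrile oxide unit, a chain of C7, N9 and O4 with a triple bond C7-N9, a formal plus charge on N9 and a formal minus charge on O4. The atom labels carry over from one member to the other, and so do the bond changes, which I only need to write down once. Two bonds form in the same step: C7-C3 and O4-C1. No bond breaks and no atom leaves, so every atom of both partners ends up in the product. The drawn triple bonds C7-N9 and C3-C1 are ring bonds in the product, and N9 stays joined to O4.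

Now the one change, the group on C7. In the 2-fluorophenyl member it is a benzene ring attached through one ring carbon, with fluorine on the neighbouring ring carbon. In the methyl member it is a methyl group. Note for later: this group sits directly on a reacting atom, C7, one end of the new bond C7-C3.

The products are isoxazoles with a five-membered ring of O4, N9, C7, C3 and C1. Each has the methoxymethyl group on C3 and a hydrogen on C1, and the group on C7 is 2-fluorophenyl in one and methyl in the other.

The two barriers have the same kind of zero: the separated molecules; no structure is optimised anew for either level: the geometries are those of B3LYP-D3(BJ)/def2-SVP; the numbers compared are electronic energies in the gas phase; a gap is called only where it is larger than 1.0 kcal/mol.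

For the 2-fluorophenyl member the barrier at B3LYP/def2-SVP is 17.1 kcal/mol, for the methyl member it is 15.2 kcal/mol; the gap is 1.9 kcal/mol, and the lower barrier is the methyl member's.

At B3LYP-D3(BJ)/def2-SVP the barrier is 8.3 kcal/mol for the 2-fluorophenyl member and 9.0 kcal/mol for the methyl member: the two lie 0.7 kcal/mol apart, too close to call.

Between B3LYP/def2-SVP and B3LYP-D3(BJ)/def2-SVP the two barriers move by -8.8 kcal/mol (the 2-fluorophenyl member) and -6.2 kcal/mol (the methyl member); the methyl member's barrier less the 2-fluorophenyl member's makes a gap of -1.9 kcal/mol before the change and of +0.7 kcal/mol after, a move of 2.6 kcal/mol.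

For the 182 pairs counted in this class, which 139 reactions make up, by size, the median move is 6.2 kcal/mol for a barrier and 0.5 kcal/mol for a gap, and eight gaps of ten move by 1.0 kcal/mol or less; among the 102 pairs with a called gap at B3LYP/def2-SVP the order is the same at B3LYP-D3(BJ)/def2-SVP for 87, the other way round for none and too close to call for 15; the count takes in this pair too.

Should a further pair of this class come up, the gap at B3LYP/def2-SVP carries over to B3LYP-D3(BJ)/def2-SVP as it is, within 1.0 kcal/mol in eight cases of ten; a single barrier is another matter: its median move, 6.2 kcal/mol, is at least twice the gap's, 0.5 kcal/mol; these numbers leave aside how near either level comes to the truth.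

For this pair the gap's move is 2.6 kcal/mol: beyond the 1.0 kcal/mol that covers eight cases of ten; and the order that is called at B3LYP/def2-SVP cannot be called at B3LYP-D3(BJ)/def2-SVP.

How often such an estimate holds was counted on some computed cases of the class; for further cases it may hold less often.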